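Which bonds have to be made and broken in `C[C:3]1=[CH:1][C:2](=O)[C@:5]1(C)c1ccoc1>>C/[C:3]([CH:1]=[C:2]=O)=[C:5](/C)c1ccoc1`? The step drawn here, read from left to right, is an electrocyclic ring opening of a cyclobutenone to a vinylketene.

The drawing settles that list, so it is the place to begin. The reactant has a four-membered ring with a carbonyl group in it. C2 carries the carbonyl oxygen and C1 carries one hydrogen. C3 bears a methyl group, and C5 bears a methyl group and a furan ring. C2-C5 breaks, which opens the ring. C2-C1 rises to a double bond, so that C2 then has double bonds to C1 and to the oxygen. C3-C5 rises to a double bond, and C1-C3 drops to a single bond. No new bond forms between atoms that were apart: every change lies on a bond of the drawn ring. The product keeps both methyl groups, on C3 and on C5, and the furan ring stays on C5.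

That is all the drawing can vouch for. What remains has to be asked of the calculation. How high is the top of the path? Is there any intermediate on the way to it? Where does the transition state lie? What length and what bond order does the breaking bond have along the way? Each number needs a stated basis, so the conventions come next. Barriers are counted from the minimum at the reactant end of the path; unless something else is named they are given in electronic energy, in the gas phase, at B3LYP-D3(BJ)/def2-SVP. By bond order is meant the Wiberg bond order in the IAO basis, by charge the IAO charge.

The bond to watch is C2-C5, the one that opens the ring, and two numbers are wanted for it, a length and a bond order. 48% into the stretch of the path in which the bonds change, the electronic energy at B3LYP-D3(BJ)/def2-SVP in the gas phase stands at 24.4 kcal/mol above the minimum at the reactant end of the path; C2-C5 is 2.04 Å long (bond order 0.48).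

How high, then, is the top of the path? The calculation finds a barrier of 25.1 kcal/mol in electronic energy above the minimum at the reactant end of the path at B3LYP-D3(BJ)/def2-SVP in the gas phase. Beside it stands a barrier of 29.8 kcal/mol in electronic energy above the minimum at the reactant end of the path at ωB97M-V/def2-TZVP//B3LYP-D3(BJ)/def2-SVP in the gas phase.

Is there an intermediate to reckon with? The path runs in one stage. And where does the top sit? The transition state lies at 57% of the stretch of the path in which the bonds change. The breaking bond can be placed on the same scale: C2-C5 reaches half of its change at 50% of that stretch. What has to be known next is how the transition state stands relative to the bond changes as a whole. Judged by how far the bond changes have come, the transition state is late.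

One question about the ring bond is left: what are its length and bond order at the close of the stretch? 100% into the stretch of the path in which the bonds change, the electronic energy at B3LYP-D3(BJ)/def2-SVP in the gas phase stands at 16.1 kcal/mol above the minimum at the reactant end of the path; C2-C5 is 2.55 Å long (bond order 0.09).

The point at 100% of that stretch is not the path's end: its energy stands 15.5 kcal/mol above the minimum at the product end of the path. The step as drawn has a reaction energy in electronic energy between the minima at the two ends of the path at B3LYP-D3(BJ)/def2-SVP in the gas phase that comes to 0.6 kcal/mol.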